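The groups at the reacting atoms can be read straight off the drawing: `COC[C:9](=[O:2])[CH2:3][Si:7](C)(C)C>>COC[C:9]([O:2][Si:7](C)(C)C)=[CH2:3]`.

The step drawn here, read from left to right, is a 1,3-shift of a silyl group from carbon to oxygen.

What does the reactant carry at each reacting atom? It is a ketone. The carbonyl carbon C9 holds a double bond to the carbonyl oxygen O2 and has two carbon neighbours: the methylene carbon C3 on one side and the methoxymethyl group on the other. C3 bears two hydrogens and the silicon atom Si7. Si7 carries three methyl groups, and all three stay on it from one side of the arrow to the other. O2 has no neighbour but C9.

What lies beyond the reacting atoms? The methoxymethyl group does. Its ether oxygen stands two bonds away from C9, and none of its bonds is among those that change.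

Which bonds change? There are four, all among the atoms C3, C9, O2 and Si7. Si7-C3 breaks. Si7-O2 forms. C3-C9 rises to a double bond, and C9-O2 drops to a single bond.

What is new in the product? It is a silyl enol ether, `[CH2:3]=[C:9](COC)[O:2][Si:7](C)(C)C`. O2 now links C9 to the trimethylsilyl group, C3 is a terminal methylene carbon with its two hydrogens, and C9 bears O2, C3 and the methoxymethyl group.

Does anything enter or leave? Nothing does: the two molecules are isomers, and neither carries a formal charge.

Both barriers are electronic energies in the gas phase, counted from the reactant at its lowest located minimum, on geometries from B3LYP-D3(BJ)/def2-SVP. From B3LYP-D3(BJ)/def2-SVP to ωB97M-V/def2-TZVP this step's barrier goes from 35.8 kcal/mol to 31.8 kcal/mol: by -4.0 kcal/mol. Over 118 steps of the class, computed alike, that change has a median of -3.5 kcal/mol; its middle eight tenths run from -4.1 kcal/mol to -2.7 kcal/mol: this step lies inside that span. In eight of ten or more of these steps the class's median, added to the barrier at B3LYP-D3(BJ)/def2-SVP, gave the barrier at ωB97M-V/def2-TZVP to within 0.8 kcal/mol: on a next step of the class computed alike allow for that much. For this step too the sum came within the allowance: 32.3 kcal/mol, 0.5 kcal/mol from its barrier at ωB97M-V/def2-TZVP; without the median added the miss is 4.0 kcal/mol; this step is itself among the 118 steps counted.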